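I start with the drawing, `C[C:4](=[O:6])/[C:3](C)=[CH:1]/C`. C4 is a carbonyl carbon. It carries O6 and a methyl group. Next to it sits C3, with a methyl group of its own. C3 is double-bonded to C1, and C1 bears one hydrogen and one methyl group. So I have four atoms in a row: O6, C4, C3, C1.

Now the product, `C[C:4]1=[C:3](C)[CH:1](C)[O:6]1`. O6 is joined to C1 there, so C1-O6 forms. C3-C1 drops to a single bond. C4-C3 rises to a double bond. C4-O6 drops to a single bond. One new bond, three bonds that change their order, all in the same step. I write it whole: `C[C:4](=[O:6])/[C:3](C)=[CH:1]/C>>C[C:4]1=[C:3](C)[CH:1](C)[O:6]1`.

At the saddle point the reacting atoms form a ring of four atoms. I commit to that and move on.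

The geometries come next. The saddle point and the minima on both sides were optimised at B3LYP-D3(BJ)/def2-SVP in the gas phase. The two other levels are single points on those geometries.

What is open? How high is the barrier? How much does the number move when I change the level? Which way does it move?

I need a convention before any energy: what follows is electronic energy at B3LYP-D3(BJ)/def2-SVP in the gas phase wherever nothing else is named, with each barrier counted from the minimum at the reactant end of the path.

I take the shifts one level at a time, each counted from the geometry's own level. The calculation gives this for the one level: in electronic energy in the gas phase, the change from B3LYP-D3(BJ)/def2-SVP to M06-2X/def2-TZVP//B3LYP-D3(BJ)/def2-SVP raises the barrier, counted from the minimum at the reactant end of the path, by 2.4 kcal/mol. For the other level the calculation finds that, in electronic energy in the gas phase, the change from B3LYP-D3(BJ)/def2-SVP to ωB97M-V/def2-TZVP//B3LYP-D3(BJ)/def2-SVP moves the barrier, counted from the minimum at the reactant end of the path, by 0.3 kcal/mol, which counts as about the same.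

Now the barriers themselves, in the same order of levels. According to the calculation, the barrier in electronic energy above the minimum at the reactant end of the path in the gas phase, always with the saddle point and the minima on both sides as optimised at B3LYP-D3(BJ)/def2-SVP, comes to 49.5 kcal/mol at B3LYP-D3(BJ)/def2-SVP, 51.9 kcal/mol at M06-2X/def2-TZVP and 49.2 kcal/mol at ωB97M-V/def2-TZVP.

The reaction energies get their own turn. How do the two ends of the path compare in energy? At the geometry's own level the calculation gives a reaction energy of 24.2 kcal/mol in electronic energy between the minima at the two ends of the path at B3LYP-D3(BJ)/def2-SVP in the gas phase. The next level gives a reaction energy of 21.1 kcal/mol in electronic energy between the minima at the two ends of the path at M06-2X/def2-TZVP//B3LYP-D3(BJ)/def2-SVP in the gas phase. The remaining level gives a reaction energy of 21.2 kcal/mol in electronic energy between the minima at the two ends of the path at ωB97M-V/def2-TZVP//B3LYP-D3(BJ)/def2-SVP in the gas phase.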